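Bromine and an ethoxy group sit on reacting carbons in the reaction as drawn, `Br[C:5](=[CH2:6])[CH:9]=[O:3].CCO[CH:4]=[CH2:2]>>CCO[C@@H:4]1[CH2:6][C:5](Br)=[CH:9][O:3][CH2:2]1`. As drawn, from left to right, this step is a hetero-Diels-Alder reaction of a heterodiene with an alkene. The heterodiene is `[CH2:6]=[C:5](Br)[CH:9]=[O:3]`, an unsaturated aldehyde whose four reacting atoms form the chain C6, C5, C9, O3. C6 is a methylene end, double-bonded to C5. C5 carries the bromine and is joined by a single bond to C9, the aldehyde carbon, which bears one hydrogen and is double-bonded to O3. The alkene is `[CH2:2]=[CH:4]OCC`, ethyl vinyl ether. Its C4 bears the ethoxy oxygen and one hydrogen, and its C2 is a methylene end, double-bonded to C4. Two bonds form in the same step. The methylene end of the heterodiene meets the ethoxy-bearing carbon of the alkene, and the C6-C4 bond forms. The carbonyl oxygen meets the methylene end of the alkene, and the O3-C2 bond forms. Within the heterodiene chain, C5-C9 rises to a double bond, and C6-C5 and C9-O3 each drops to a single bond. In the alkene, C4-C2 drops to a single bond. The transition state is exo, and the reacting atoms there form a ring of six atoms. The product `CCO[C@H:4]1[CH2:2][O:3][CH:9]=[C:5](Br)[CH2:6]1` holds a new six-membered ring of five carbons and one oxygen. C4 is now a stereocentre that bears the ethoxy group, with C2 between it and the ring oxygen O3. C5 bears the bromine on the new double bond to C9, and O3 is an ether oxygen joining C9 to C2. The geometries come from B3LYP-D3(BJ)/def2-SVP; the barriers, electronic energies in the gas phase, count from the separated molecules. This step's barrier reads 32.3 kcal/mol at B3LYP/def2-SVP and 24.3 kcal/mol at B3LYP-D3(BJ)/def2-SVP, a move by -8.0 kcal/mol. The class's own record, 153 steps computed alike: a median move of -7.4 kcal/mol, eight of ten from -8.5 kcal/mol to -6.5 kcal/mol: this step lies inside that span. Add the class's median to a barrier at B3LYP/def2-SVP: in eight of ten or more of these steps the sum lay within 1.1 kcal/mol of the barrier at B3LYP-D3(BJ)/def2-SVP; on a next step of the class allow for as much. For this step the sum is 24.9 kcal/mol and the barrier at B3LYP-D3(BJ)/def2-SVP 24.3 kcal/mol: 0.6 kcal/mol apart, within the allowance.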